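Bonds to make and break, read off the labels of `C[N:8](C)/[C:5](N)=[N:7]\[C:4]#N>>C[N:8](C)[C:4]#N.N[C:5]#[N:7]`: N8-C4 is the one to make, N7-C4 and N8-C5 are the ones to break. Sorted by what happens to the bonds, this step stands with steps that start from one molecule, from a public data set, recomputed at one level, in which likewise a carbon-nitrogen bond forms, two carbon-nitrogen bonds break and a carbon-nitrogen double bond becomes a triple bond. The sorting looks at the changing bonds and at which of them share an atom, at nothing beyond in the molecule; the members hold up to 9 non-hydrogen atoms.

The reactant is a cyanoguanidine, neutral as drawn. Its central carbon, C5, carries three nitrogens: N8, which bears two methyl groups; an amino nitrogen with two hydrogens and no label; and N7, joined to C5 by a double bond. N7 has one further neighbour, C4, the carbon of a cyano group, whose triple bond runs to an unlabelled nitrogen. The reacting atoms make a chain N8, C5, N7, C4, and on the drawn double bond N8 and C4 stand on the same side. At the saddle point the reacting atoms form a ring of four atoms. The step gives two neutral molecules. One is dimethylcyanamide, with the new bond N8-C4: N8 bears its two methyl groups and C4, and C4 bears N8 and its triple-bonded nitrogen. The other is cyanamide, where C5-N7 rises to a triple bond: C5 bears the amino group and N7, and N7 bears C5 alone.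

In this class one molecule passes through the saddle point; level, geometries and harmonic frequencies: B3LYP-D3(BJ)/def2-SVP, gas phase; both barriers count from the minimum at the reactant end of the path. The zero-point energy is the vibrational energy left at absolute zero; the saddle point's share less the starting point's is added to the electronic barrier. -2.4 kcal/mol: that is the correction of this step, whose barrier is 84.2 kcal/mol in electronic energy and 81.8 kcal/mol with zero-point energy. 36 steps counted for the class: a median correction of -2.2 kcal/mol, four in five between -2.9 kcal/mol and -1.9 kcal/mol; this step's correction lies inside that range. To estimate a further step of this class, take 2.2 kcal/mol off its electronic barrier and expect to be within 0.7 kcal/mol, as for at least four in five counted steps. The rule's answer for this step is 82.0 kcal/mol, the calculated barrier 81.8 kcal/mol; they part by 0.2 kcal/mol: inside the margin.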